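`C[S@@:6](=O)[O:3][CH2:8][C:1]#[C:9]c1ccc(C#N)cc1`

The bond to be made is C9-S6 and the bond to be broken is C8-O3, in the reaction `C[S@@:6](=O)[O:3][CH2:8][C:1]#[C:9]c1ccc(C#N)cc1>>C[S@@:6](=O)(=[O:3])[C:9](c1ccc(C#N)cc1)=[C:1]=[CH2:8]`.

As drawn, from left to right, this step is a [2,3] rearrangement of a propargyl sulfinate to an allenyl sulfone.

What is the molecule on the left? Its reacting part is an open chain. S6 carries a doubly bonded oxygen and the singly bonded O3, and it is a stereocentre as drawn. O3 links S6 to the methylene carbon C8, C8 is joined to C1, and C1 and C9 share a triple bond.

What is the molecule on the right? It is a sulfone. S6 is bonded to C9 and to two doubly bonded oxygens, one of them O3. C9 is double bonded to C1, and C1 is double bonded to the terminal methylene carbon C8, which makes an allene with C1 at its centre.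

Which other bonds differ between the two drawings? C1-C8 is single on the left and double on the right. O3-S6 is single on the left and double on the right. C9-C1 is triple on the left and double on the right.

What sits at the reacting atoms? S6 bears a methyl group. C9 bears a phenyl ring with a cyano group para to C9. C8 bears two hydrogens, and C1 bears no substituent on either side.

Which atoms make up the transition state's ring? S6, O3, C8, C1 and C9 form a ring of five atoms.

A reaction energy is the difference between the reactant and the product, each at its lowest located minimum; only the level of the energy changes: the geometries are those of B3LYP-D3(BJ)/def2-SVP; all energies are electronic energies in the gas phase.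

From B3LYP/def2-SVP to B3LYP-D3(BJ)/def2-SVP this step's reaction energy goes from 6.0 kcal/mol to 1.7 kcal/mol: the reaction energy shifts by -4.3 kcal/mol.

Within the class, over 78 counted steps, the shift has its median at -2.6 kcal/mol; -4.3 kcal/mol to -0.1 kcal/mol holds eight of ten; among those counted, this step lies at the lower end of that span.

For a further step in this class, the reaction energy at B3LYP-D3(BJ)/def2-SVP is estimated as the one at B3LYP/def2-SVP less 2.6 kcal/mol, usually to within 2.5 kcal/mol, as far as that span reaches from the median; the margin is on the shift between the two levels alone, not on how accurate either level is.

Applied to this step, the rule turns 6.0 kcal/mol into 3.4 kcal/mol (less 2.6 kcal/mol), against 1.7 kcal/mol at B3LYP-D3(BJ)/def2-SVP, a gap of 1.7 kcal/mol, inside the margin.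

How often such an estimate holds was counted on some computed cases of the class; for further cases it may hold less often.

Oxidised sulfur needs a larger basis than def2-SVP. On the same geometries the more reliable ωB97M-V/def2-TZVP gives this step a reaction energy of -11.2 kcal/mol. In electronic energy the step is therefore downhill, not uphill.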